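Let us start with what the forecaster had in front of it, and what it lacked. It saw the drawn structures, the list of bonds that change, and the question. It saw no energy, no length and no bond order from any calculation. You are in the same position for the next minute. Look at the reaction with me: `C=CC[N+:5](=[CH2:2])[O-:7].O=[N+]([O-])[CH:3]=[CH2:1]>>C=CC[N:5]1[CH2:2][C@@H:3]([N+](=O)[O-])[CH2:1][O:7]1`.

Who is who? To fix the names, partner A is `C=CC[N+:5](=[CH2:2])[O-:7]`, which bears C2, N5 and O7, and partner B is `[CH2:1]=[CH:3][N+](=O)[O-]`, which bears C1 and C3. In partner A the nitrogen N5 carries an allyl group, a formal positive charge and a double bond to the methylene carbon C2, while O7 bears the formal negative charge. In partner B the carbon C3 bears the nitro group and C1 is the free methylene end. The new bond C2-C3 forms, and the new bond O7-C1 forms as well. In the drawing C2-N5 drops to a single bond, and C3-C1 drops to a single bond. The product is `C=CC[N:5]1[CH2:2][C@@H:3]([N+](=O)[O-])[CH2:1][O:7]1`, a saturated ring of five atoms with the nitro group on the carbon next to C2.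

How did the forecaster get from there to its guesses? The forecaster reasoned that the nitro group would pull down the empty orbital of the alkene, so that the filled orbital of the other molecule would do the donating. It expected the largest lobe of that empty orbital on the unsubstituted end, and it expected the largest lobe of the filled orbital on the oxygen. The forecaster concluded that the oxygen-carbon contact should be the tighter of the two at the saddle point. It thought that the nitro group would steady any extra electron density on its own carbon, which should keep the carbon-carbon contact open for longer. For the barrier, the forecaster argued that the cost of bringing two molecules together should be counted in, and that this pair should lie at the easy end of what it assumed for such additions. It also expected a reaction that gives off free energy, and it pictured a saddle point that would come early.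

Now to the optimised saddle point. The reacting atoms form a ring of five atoms there, in the exo arrangement, and the path runs in one stage. The vibration that carries the system over the top appears as a single imaginary frequency of 375i cm-1. What about the carbon-carbon contact? The structure has C2-C3 at 2.28 Å at the transition state, against C2-C3 at 1.55 Å at the product end of the path. The blind forecast of 2.40 Å for C2-C3 at the transition state came out 0.12 Å too long, which counts as a hit. And the contact to oxygen? Here you find O7-C1 at 1.93 Å, against O7-C1 at 1.44 Å at the product end of the path. On that second distance, the blind forecast of 2.02 Å for O7-C1 at the transition state came out 0.09 Å too long, which counts as a hit.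

Lengths are one way of looking at a bond; bond orders are another. A word on definitions: charges are IAO charges and bond orders are Wiberg bond orders in the IAO basis, at B3LYP-D3(BJ)/def2-SVP. With that settled, C2-C3 stands at 32% of its change in bond order at the transition state, and O7-C1 stands at 45% of its change in bond order. You can also ask for one figure over both, and on average the two forming bonds stand at 38% of their change in bond order. As for where the saddle point lies along the way, the blind forecast that the transition state would be early holds: the saddle point is early.

How high is the climb? A convention comes ahead of any energy. Note it once: energies are given in free energy (low modes after Grimme, 1 M) at ωB97X-D/def2-TZVP//B3LYP-D3(BJ)/def2-SVP in the gas phase, unless something else is named, and a barrier is counted from the separated molecules. The energy of the product side comes as a reaction energy in free energy (low modes after Grimme, 1 M) between the separate, relaxed molecules of the two sides at ωB97X-D/def2-TZVP//B3LYP-D3(BJ)/def2-SVP in the gas phase that comes to -16.6 kcal/mol. It is worth seeing what each partner pays to reach its shape at the top. The calculation finds 12.2 kcal/mol of electronic energy to distort partner A into its transition-state shape at B3LYP-D3(BJ)/def2-SVP in the gas phase. For the alkene it is 10.3 kcal/mol of electronic energy to distort partner B into its transition-state shape at B3LYP-D3(BJ)/def2-SVP in the gas phase. Set against these stands an electronic interaction energy of -22.5 kcal/mol between the two distorted partners at the transition state at B3LYP-D3(BJ)/def2-SVP in the gas phase. The choice of functional and basis set also shows in the barrier: keeping the structures of the saddle point and of the minima on both sides as B3LYP-D3(BJ)/def2-SVP gave them, the barrier in free energy (low modes after Grimme, 1 M) above the separated molecules in the gas phase is 13.3 kcal/mol at B3LYP-D3(BJ)/def2-SVP, 12.7 kcal/mol at B3LYP-D3(BJ)/6-31G(d), 18.1 kcal/mol at ωB97M-V/def2-TZVP, 15.3 kcal/mol at ωB97X-D/def2-SVP and 20.1 kcal/mol at ωB97X-D/def2-TZVP. The blind forecast of 21.0 kcal/mol for the barrier in free energy (low modes after Grimme, 1 M) above the separated molecules at ωB97X-D/def2-TZVP//B3LYP-D3(BJ)/def2-SVP in the gas phase came out 0.9 kcal/mol too high, which counts as a hit.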